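`C[C:8]#[N+:3][C-:6](c1cccc(F)c1)[CH:9]=[CH2:5]>>C[C:8]1=[N:3][C:6](c2cccc(F)c2)=[CH:9][CH2:5]1`

`CO[C-:6]([CH:9]=[CH2:5])[N+:3]#[C:8]C>>CO[C:6]1=[CH:9][CH2:5][C:8](C)=[N:3]1`

As drawn, from left to right, either reaction is a 1,5-electrocyclisation of a C-vinyl nitrile ylide.

The single change between the two structures is the group on C6: the 3-fluorophenyl member carries a benzene ring there, bonded through a ring carbon, with fluorine meta to that carbon, and the methoxy member carries a methoxy group, bonded through its oxygen. Everything else is drawn alike. Each reactant is an open chain of five atoms, C5, C9, C6, N3 and C8, with a methyl group on C8. C5 is a methylene end, double-bonded to C9. C6 bears the formal negative charge and N3 the formal positive charge, and N3 is triple-bonded to C8. In both members C8-C5 forms between the two ends of that chain, and no bond breaks as drawn. C9-C5 drops to a single bond and C6-C9 rises to a double bond. The varied group sits on a reacting atom: C6 belongs to that C6-C9 bond, and it stands two bonds from each end of the new bond, C5 and C8. Each product is a neutral five-membered ring of C8, N3, C6, C9 and C5, with N3 double-bonded to C8 and C5 now a ring methylene.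

The geometries come from B3LYP-D3(BJ)/def2-SVP for both kinds of energy, the harmonic frequencies from the same level; every barrier below is computed at B3LYP-D3(BJ)/def2-SVP in the gas phase; the zero of both barriers is the reactant at its lowest located minimum; gaps of 1.0 kcal/mol or less are left uncalled; 298.15 K and 1 atm, ideal gas, are the conditions of the free energies. In electronic energy the calculation gives 11.5 kcal/mol for the 3-fluorophenyl member and 10.1 kcal/mol for the methoxy member, a gap of 1.4 kcal/mol with the methoxy member as the lower. In free energy, the 3-fluorophenyl member has a barrier of 12.4 kcal/mol and the methoxy member one of 11.1 kcal/mol, a gap of 1.3 kcal/mol with the methoxy member as the lower. The change from electronic energy to free energy moves the 3-fluorophenyl member's barrier by +0.9 kcal/mol and the methoxy member's by +1.0 kcal/mol; with its sign, as the methoxy member's barrier less the 3-fluorophenyl member's, the gap reads -1.4 kcal/mol and then -1.3 kcal/mol: a move of 0.1 kcal/mol. For the 121 pairs counted in this class, which 108 reactions make up, by size, the median move is 0.8 kcal/mol for a barrier and 0.4 kcal/mol for a gap, and eight gaps of ten move by 1.1 kcal/mol or less; taken over the 58 pairs whose gap is called in electronic energy: the same order in free energy in 43, the other order in 1, too close to call in 14; the class's count takes in this pair too. Should a further pair of this class come up, take the gap in electronic energy as the estimate of the gap in free energy, usually to within 1.1 kcal/mol; the barriers themselves move at least twice as far: 0.8 kcal/mol in the median against 0.4 kcal/mol; how true the harmonic treatment is lies outside these numbers. The gap of this pair moves by 0.1 kcal/mol, which lies within the 1.1 kcal/mol that covers eight cases of ten; the order of the two holds, with the methoxy member the lower in electronic energy as in free energy.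

How often such an estimate holds was counted on some computed cases of the class; for further cases it may hold less often.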